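What barrier does `O=[C:9]1[CH2:5][C@@H:4](c2cccc(Cl)c2)[O:1]1` have to cross to split into carbon dioxide and an alkene, and how much does that number depend on the level of theory?

Start with the bonds. C5-C9 breaks and C4-O1 breaks. C5-C4 rises to a double bond, and O1-C9 rises to a double bond. Now look at the labelled reactant, `O=[C:9]1[CH2:5][C@@H:4](c2cccc(Cl)c2)[O:1]1`. O1, C9, C5 and C4 make up a four-membered ring. C9 carries a second oxygen as a carbonyl group, C5 is a methylene, and C4 carries a hydrogen and the chlorophenyl group. Cut the ring across at the two breaking bonds and two molecules remain: C9 with both its oxygens gives carbon dioxide, `O=C=O`, and C4 with C5 gives the alkene `[CH2:5]=[CH:4]c1cccc(Cl)c1`, the chlorophenyl group still on C4.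

The saddle point between these two sides was located at B3LYP-D3(BJ)/def2-SVP in the gas phase, and the minima on both sides were optimised there as well. B3LYP-D3(BJ)/6-31G(d) and M06-2X/def2-TZVP are single points on those same geometries. So the questions are these. What does a new basis set alone do to the barrier? What does a new functional with a new basis set do to it? And how high is the barrier at each of the three levels?

A word on the convention comes first: energies are given in electronic energy at B3LYP-D3(BJ)/def2-SVP in the gas phase, unless something else is named, and a barrier is counted from the reactant at its lowest located minimum. Start with a change of basis set alone: set against B3LYP-D3(BJ)/def2-SVP, B3LYP-D3(BJ)/6-31G(d)//B3LYP-D3(BJ)/def2-SVP moves the barrier, counted from the reactant at its lowest located minimum, by 0.3 kcal/mol, which counts as about the same, both in electronic energy in the gas phase. Next, take a change of both functional and basis set: set against B3LYP-D3(BJ)/def2-SVP, M06-2X/def2-TZVP//B3LYP-D3(BJ)/def2-SVP raises the barrier, counted from the reactant at its lowest located minimum, by 7.7 kcal/mol, both in electronic energy in the gas phase.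

With the shifts in hand, we can ask for the heights themselves. On the geometries optimised at B3LYP-D3(BJ)/def2-SVP, the saddle point's and those of the minima on both sides, the barrier in electronic energy above the reactant at its lowest located minimum in the gas phase comes to 33.1 kcal/mol at B3LYP-D3(BJ)/def2-SVP, 32.7 kcal/mol at B3LYP-D3(BJ)/6-31G(d) and 40.7 kcal/mol at M06-2X/def2-TZVP.

Now compare the two ends of the reaction, the separated products set against the ring. The calculation finds a reaction energy in electronic energy between the separate, relaxed molecules of the two sides at B3LYP-D3(BJ)/def2-SVP in the gas phase that comes to -11.6 kcal/mol. A change of basis set alone brings a reaction energy in electronic energy between the separate, relaxed molecules of the two sides at B3LYP-D3(BJ)/6-31G(d)//B3LYP-D3(BJ)/def2-SVP in the gas phase that comes to -9.4 kcal/mol. A change of both functional and basis set brings a reaction energy in electronic energy between the separate, relaxed molecules of the two sides at M06-2X/def2-TZVP//B3LYP-D3(BJ)/def2-SVP in the gas phase that comes to -11.5 kcal/mol.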